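The reaction `O=[N+]([O-])c1cccc([C:4](=[O:1])/[CH:8]=[CH:3]\[O:7][SiH3:5])c1>>O=[N+]([O-])c1cccc(/[C:4]([O:1][SiH3:5])=[CH:8]/[CH:3]=[O:7])c1` carries a silyl group on O7 and a benzene ring on C4, with a nitro group meta to that attachment. As drawn, from left to right, this step is a 1,5-shift of a silyl group between the two oxygens of a silyl enol ether of a 1,3-dicarbonyl compound. The reactant is an aryl ketone: C4 is double-bonded to O1 and joined on one side to the benzene ring, on the other to C8. C8 bears one hydrogen and is double-bonded to C3, which also bears one hydrogen. C3 carries O7, and O7 carries Si5, whose three other substituents are hydrogens. As drawn, C4 and O7 stand cis across the C8-C3 double bond. The reacting atoms thus make up an open chain of O1, C4, C8, C3 and O7, with silicon at its O7 end and a carbonyl oxygen at its O1 end. Neither C8 nor C3 bears any substituent beyond its hydrogen, and the formal charges of the molecule, on the nitrogen and on one oxygen of the nitro group, lie outside this chain. In the step one bond forms and one breaks: O1-Si5 forms, and O7-Si5 breaks. The four bonds of the chain change order in alternation: C4-C8 rises to a double bond, C8-C3 drops to a single bond, C3-O7 rises to a double bond, and O1-C4 drops to a single bond. The benzene ring and the nitro group take part in none of these changes. What is new in the product is a silyl enol ether at C4, where O1 now bears the silyl group, and an aldehyde group at C3, with O1 and C3 cis across the new C4-C8 double bond. Counted from the reactant at its lowest located minimum; in this class one molecule passes through the saddle point; all at B3LYP-D3(BJ)/def2-SVP, geometries and harmonic frequencies too, as an ideal gas at 298.15 K and 1 atm. The Gibbs free energy of activation is the electronic barrier plus the changes in zero-point energy and thermal enthalpy, plus the entropy term, which is minus the temperature times the change in entropy. In electronic energy 6.0 kcal/mol, in free energy 7.1 kcal/mol: this reaction's correction comes to +1.1 kcal/mol. One molecule keeps its translation and nearly all its rotation: the entropy term alone comes to +1.8 kcal/mol. Four in five of 106 counted reactions of the class show a correction from +0.4 kcal/mol to +2.2 kcal/mol, median +1.2 kcal/mol; here it lies inside that range. Among these reactions a correction of +1.2 kcal/mol brought the electronic barrier to the one in free energy, within a margin of 1.0 kcal/mol, in at least four cases in five. This reaction's own sum, 7.2 kcal/mol, misses the computed 7.1 kcal/mol by 0.1 kcal/mol: inside the margin.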